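In `CCOC(=O)[C:1](/[CH:2]=[CH:3]/COC[CH:4]=[CH2:6])=[CH2:7]>>CCOC(=O)[C:1]1=[CH:2][C@@H:3]2COC[C@H:4]2[CH2:6][CH2:7]1`, the ester group sits on C1, an inner carbon of the four-carbon chain C7, C1, C2, C3, which carries the double bonds C1-C7 and C3-C2. C7 is a methylene end. C3 bears a methylene group, linked through the ether oxygen to a second methylene group on C4, and C4 is double-bonded to the terminal carbon C6. Two bonds form, C3-C4 and C7-C6. C1-C7, C3-C2 and C4-C6 each drop to a single bond, while C2-C1 rises to a double bond. The product holds a six-membered carbon ring fused to a five-membered ring containing the ether oxygen. As drawn, from left to right, this step is an intramolecular Diels-Alder reaction. The saddle point has a trans ring fusion.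

From the structures one would expect a weak electronic match, since the ester group should lower the diene orbitals and the unactivated alkene would have nothing to raise its occupied orbital. The forecaster reasoned that the tether would have to bring the alkene over the diene. It expected the short linker to twist the trans arrangement and to add a penalty. The forecaster judged the barrier to be that of an unactivated intramolecular cycloaddition. The forecaster reasoned that turning two pi bonds into two sigma bonds should release much energy. It expected the fused five-membered ring and the lost conjugation of the starting diene ester to temper this slightly.

For the numbers, what follows is electronic energy at ωB97M-V/def2-TZVP on geometries from B3LYP-D3(BJ)/def2-SVP in the gas phase, with each barrier counted from the reactant at its lowest located minimum, wherever nothing else is named. The calculation finds a barrier that comes to 22.7 kcal/mol in electronic energy above the reactant at its lowest located minimum at ωB97M-V/def2-TZVP//B3LYP-D3(BJ)/def2-SVP in the gas phase. On the height of the climb, the blind forecast of 28.0 kcal/mol for the barrier in electronic energy above the reactant at its lowest located minimum at ωB97M-V/def2-TZVP//B3LYP-D3(BJ)/def2-SVP in the gas phase turned out 5.3 kcal/mol too high. Level after level on the same structures (the saddle point and the minima on both sides, from B3LYP-D3(BJ)/def2-SVP), the barrier in electronic energy above the reactant at its lowest located minimum in the gas phase reads 18.6 kcal/mol at B3LYP-D3(BJ)/def2-SVP, 19.9 kcal/mol at B3LYP-D3(BJ)/def2-TZVP, 21.8 kcal/mol at M06-2X/6-311+G(d,p), 22.1 kcal/mol at ωB97X-D/def2-SVP and 22.7 kcal/mol at ωB97M-V/def2-TZVP. Each shift below starts from the level of the geometries. To begin with, from B3LYP-D3(BJ)/def2-SVP to B3LYP-D3(BJ)/def2-TZVP//B3LYP-D3(BJ)/def2-SVP the barrier, counted from the reactant at its lowest located minimum, rises by 1.3 kcal/mol; both barriers are in electronic energy in the gas phase. Next, from B3LYP-D3(BJ)/def2-SVP to M06-2X/6-311+G(d,p)//B3LYP-D3(BJ)/def2-SVP the barrier, counted from the reactant at its lowest located minimum, rises by 3.2 kcal/mol; both barriers are in electronic energy in the gas phase. The third entry in this series: from B3LYP-D3(BJ)/def2-SVP to ωB97X-D/def2-SVP//B3LYP-D3(BJ)/def2-SVP the barrier, counted from the reactant at its lowest located minimum, rises by 3.5 kcal/mol; both barriers are in electronic energy in the gas phase.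

The solvent shifts come last. With one solvent, at B3LYP-D3(BJ)/def2-SVP, in electronic energy, a conductor-like polarizable continuum model of acetonitrile in place of the gas phase lowers the barrier, counted from the reactant at its lowest located minimum, by 1.2 kcal/mol, and at B3LYP-D3(BJ)/def2-SVP, in electronic energy, the SMD (solvation model based on density) continuum model of acetonitrile in place of the gas phase lowers the barrier, counted from the reactant at its lowest located minimum, by 1.4 kcal/mol. For the other solvent, at B3LYP-D3(BJ)/def2-SVP, in electronic energy, a conductor-like polarizable continuum model of toluene in place of the gas phase moves the barrier, counted from the reactant at its lowest located minimum, by 0.6 kcal/mol: the two values count as about the same, and at B3LYP-D3(BJ)/def2-SVP, in electronic energy, the SMD (solvation model based on density) continuum model of toluene in place of the gas phase moves the barrier, counted from the reactant at its lowest located minimum, by 0.8 kcal/mol: the two values count as about the same.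

The path closes with a reaction energy of -42.5 kcal/mol in electronic energy between the minima at the two ends of the path at ωB97M-V/def2-TZVP//B3LYP-D3(BJ)/def2-SVP in the gas phase. The same path shows a reaction energy of -39.9 kcal/mol in electronic energy between the minima at the two ends of the path at B3LYP-D3(BJ)/def2-SVP in the gas phase. The step also comes with a reaction energy of -40.3 kcal/mol in electronic energy between the reactant and the product, each at its lowest located minimum at ωB97M-V/def2-TZVP//B3LYP-D3(BJ)/def2-SVP in the gas phase. The blind forecast of -38.0 kcal/mol for the reaction energy in electronic energy between the reactant and the product, each at its lowest located minimum at ωB97M-V/def2-TZVP//B3LYP-D3(BJ)/def2-SVP in the gas phase turned out 2.3 kcal/mol too high.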